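`O=C(C)N(c1[c:3]c(c(s1)-c1nnc2n1nc(s2)-c1ccccc1)C)C[CH:8]=[CH2:5]`

Two bonds need attention, C5-C3 and C5-C8, in the reaction as drawn: `O=C(C)N(c1[c:3]c(c(s1)-c1nnc2n1nc(s2)-c1ccccc1)C)C[CH:8]=[CH2:5]>>Cc1[c:3]2[CH2:5][CH:8]CN(C(=O)C)c2sc1-c1nnc2sc(-c3ccccc3)nn21`

C5-C3 forms. C5-C8 becomes a single bond, and the drawing shows no bond that breaks. In kind, the step is an attack of an aryl radical on an allyl group that makes a six-membered ring.

Which groups sit on or next to the reacting atoms? C3 is the thiophene carbon that carries the unpaired electron in the reactant. One neighbour of C3 bears the methyl group, and the other bears the nitrogen. That nitrogen also holds an acetyl group and the allyl group, whose inner carbon is C8 and whose outer carbon is C5. In the product, the unpaired electron is drawn on C8, and C5 has become a methylene group bonded to C3.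

What do the two bonds look like in each structure? The alkene of the allyl group shows C5-C8 measuring 1.32 Å at the reactant end. The two bonds in question stand at C5-C3 at 2.32 Å at the saddle point and C5-C8 at 1.35 Å at the transition state. In the closed ring, the optimised structure has a C5-C3 length of 1.50 Å in the path's last minimum and C5-C8 at 1.49 Å at the product end of the path.

How much energy does this closure cost? For that question, values are gas-phase electronic energy, measured from the reactant-side minimum. The neural network potential OrbMol v2 gave the energies and coordinates. The computation finds a barrier that comes to 5.4 kcal/mol. The path was traced from one initial conformer.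

And where does the step finish? The closure carries a -39.7 kcal/mol reaction energy between the path's two minima. The potential approximates ωB97M-V with def2-TZVPD.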